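`F[C:7]1=[CH:5][C:6](=[O:4])[C:8](=[O:9])[O:10]1>>F[C:7]([CH:5]=[C:6]=[O:4])=[O:10].[C-:8]#[O+:9]`

`FC(F)[C:7]1=[CH:5][C:6](=[O:4])[C:8](=[O:9])[O:10]1>>FC(F)[C:7]([CH:5]=[C:6]=[O:4])=[O:10].[C-:8]#[O+:9]`

The two reactions drawn here belong to one class: read from left to right, each is a loss of carbon monoxide from a furan-2,3-dione to an alpha-oxoketene.

What stays the same in both reactions is the starting skeleton, a five-membered ring of four carbons and one oxygen. Its atoms run O10, C7, C5, C6 and C8. C6 carries the ketone oxygen O4, and C8 carries O9 as the carbonyl of a cyclic ester whose ring oxygen is O10. C7 and C5 share the ring double bond, and C5 bears one hydrogen. Two bonds break, O10-C8 and C8-C6, and none forms. Both end on C8, so C8 leaves the ring with O9 as carbon monoxide, and what remains is an open chain. In that chain O10-C7 rises to a double bond, C5-C7 drops to a single bond, and C6-C5 rises to a double bond, which gives the ketene end C5, C6 and O4; in the carbon monoxide, C8-O9 rises to a triple bond. The one change between the two sits on C7: the fluoro member has a fluorine atom there, the difluoromethyl member a difluoromethyl group. C7 is an end of neither breaking bond; it stands next to O10, an end of O10-C8. In the alpha-oxoketene of the fluoro member, C7 is the carbon of an acid fluoride; in that of the difluoromethyl member, it is a ketone carbon.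

One set of geometries, from the gas phase, serves both media; no lower barrier is named where the two lie within 1.0 kcal/mol; both members' barriers are counted from the reactant at its lowest located minimum; every barrier below is an electronic energy at B3LYP-D3(BJ)/def2-SVP.

The barriers in the gas phase are 14.6 kcal/mol for the fluoro member and 23.9 kcal/mol for the difluoromethyl member: the fluoro member has the lower barrier, by 9.3 kcal/mol.

The fluoro member comes to a barrier of 16.5 kcal/mol in a conductor-like polarizable continuum model of acetonitrile, the difluoromethyl member to one of 26.8 kcal/mol; the gap is 10.3 kcal/mol, and the lower barrier is the fluoro member's.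

Going from the gas phase to the conductor-like model of acetonitrile, the barrier of the fluoro member moves by +1.9 kcal/mol, that of the difluoromethyl member by +2.9 kcal/mol: the gap (the difluoromethyl member's barrier less the fluoro member's) goes from +9.3 kcal/mol to +10.3 kcal/mol and so moves by 1.0 kcal/mol.

Over 345 counted pairs, made of 238 reactions of this class, barriers move by 3.0 kcal/mol in the median, gaps by 0.4 kcal/mol, each taken without its sign; in eight of ten pairs the gap moves by 0.9 kcal/mol at most; the order that is called in the gas phase, in 196 pairs, stands in the conductor-like model of acetonitrile in 183, is turned round in none and is too close to call in 13; this pair is among those counted.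

For a further pair of this class, carry the gap over from the gas phase to the conductor-like model of acetonitrile unchanged and allow 0.9 kcal/mol, which covers eight cases of ten; a single barrier is another matter: its median move, 3.0 kcal/mol, is at least twice the gap's, 0.4 kcal/mol; these numbers leave aside how near the continuum model comes to the truth.

This pair's gap moves by 1.0 kcal/mol, beyond the allowance of 0.9 kcal/mol; the order of the two holds, with the fluoro member the lower in the gas phase as in the conductor-like model of acetonitrile.

How often such an estimate holds was counted on some computed cases of the class; for further cases it may hold less often.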